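Question: for the fragmentation `C[CH:4]([CH3:6])[CH:5]1C[CH2:9]1>>C[CH:4]=[CH2:6].C1[CH:9]=[CH:5]1.[H][H]`, what would one forecast from the structures alone for the barrier, for the stretched bonds and for the position of the transition state, and how does each guess compare with the calculation?

The forecaster reasoned that nothing in the substrate would make this cleavage easy. The reactant `C[CH:4]([CH3:6])[CH:5]1C[CH2:9]1` is a saturated hydrocarbon, an isopropyl group attached to a three-membered ring. As drawn, C4-C5 breaks, C6-H6 breaks and C9-H9 breaks, while H6-H9 forms. What remains is propene `C=CC`, cyclopropene `C1=CC1` and dihydrogen `[H][H]`, and the six reacting atoms make up a six-membered ring at the transition state.

The forecaster argued that three sigma bonds would be given up for one new sigma bond and two pi bonds. It reasoned that one of those pi bonds would have to sit inside the three-membered ring, at a considerable cost in energy. The overall change was therefore expected to be strongly uphill. The forecaster reasoned that the saddle point should stand well above even that product level, since the two hydrogens would have to meet across a long arc and in an unfavourable way. The forecaster thought that the methyl group on the propene fragment could offer only weak help. From the strong endothermicity the forecaster inferred that the transition state would be late. It pictured the central carbon-carbon bond as largely severed, and it expected the methyl carbon-hydrogen bond to be substantially stretched.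

Now the calculation. The geometry comes before the energies: the reactant has C6-H6 at 1.10 Å at the reactant end of the path and C4-C5 at 1.53 Å. The saddle point shows 0.87 Å for H6-H9 and 1.73 Å for C6-H6 and 2.38 Å for C4-C5 and 1.62 Å for C9-H9 at the transition state. For the electronic side a convention is needed: by bond order is meant the Wiberg bond order in the IAO basis, by charge the IAO charge, at B3LYP-D3(BJ)/def2-SVP. On that footing, the four forming and breaking bonds have made 73% of their change in bond order on average at the transition state. Among the breaking bonds, at the transition state, C6-H6, C4-C5 and C9-H9 are about equally far along. The carbon pairs left in the fragments show a C4-C6 bond order of 1.65 at the transition state and a C5-C9 bond order of 1.60. As for the course of the path, along the path the bonds change in one stage.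

For the energies, energies are given in electronic energy at ωB97M-V/def2-TZVP//B3LYP-D3(BJ)/def2-SVP in the gas phase, unless something else is named, and a barrier is counted from the minimum at the reactant end of the path. The calculation gives a reaction energy of 86.7 kcal/mol in electronic energy between the minima at the two ends of the path at ωB97M-V/def2-TZVP//B3LYP-D3(BJ)/def2-SVP in the gas phase. For the climb it gives a 116.5 kcal/mol barrier in electronic energy above the minimum at the reactant end of the path at ωB97M-V/def2-TZVP//B3LYP-D3(BJ)/def2-SVP in the gas phase.

The guesses can now be taken one by one. On the position of the saddle point, the blind forecast that the transition state would be late holds: the saddle point is late. On the methyl carbon-hydrogen bond, the blind forecast of 1.55 Å for C6-H6 at the transition state came out 0.18 Å too short. On the central carbon-carbon bond, the forecast of 2.15 Å for C4-C5 came out 0.23 Å too short. On the height of the climb, the blind forecast of 112.0 kcal/mol for the barrier in electronic energy above the minimum at the reactant end of the path at ωB97M-V/def2-TZVP//B3LYP-D3(BJ)/def2-SVP in the gas phase came out 4.5 kcal/mol too low.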